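In `C=[C:2]1[O:7][C:4](=O)[CH:3]1C>>C=[C:2]=[CH:3]C.O=[C:4]=[O:7]` the bonds to break are C3-C4 and C2-O7, and the bonds that turn into double bonds are C3-C2 and C4-O7. Sorted by what happens to the bonds, this step stands with steps that start from one molecule, from two public data sets, recomputed at one level, in which likewise a carbon-carbon bond breaks, a carbon-oxygen bond breaks, a carbon-carbon single bond becomes a double bond and a carbon-oxygen single bond becomes a double bond. In the steps of one class the same bonds change and the same ones share an atom; the members have at most 9 non-hydrogen atoms.

The starting material is one molecule, a four-membered lactone whose ring runs from C2 to O7, on to C4, on to C3 and back to C2. C4 is the carbonyl carbon of the lactone, bonded to O7 in the ring and carrying a second oxygen outside it through a double bond. C2 is also bonded to O7 and carries a methylene group outside the ring, again through a double bond. C3 is the ring carbon with one hydrogen and a methyl group. C3-C4 breaks and C2-O7 breaks; these two bonds lie on opposite sides of the ring, and the molecule comes apart into two fragments. C3-C2 rises to a double bond, and with the methylene double bond on C2 this gives an allene in which C3 bears its hydrogen and methyl group. C4-O7 rises to a double bond, and C4 ends up with two double bonds to oxygen, as carbon dioxide. At the saddle point the reacting atoms C2, C3, C4 and O7 form a ring of four atoms.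

One level throughout, B3LYP-D3(BJ)/def2-SVP, gas phase, geometries and harmonic frequencies included; in this class one molecule passes through the saddle point; each barrier is taken from the minimum at the reactant end of the path. To the electronic barrier is added the change in zero-point energy, the energy that a molecule's vibrations keep even at absolute zero. The electronic barrier of this step, 48.0 kcal/mol, becomes 44.8 kcal/mol with zero-point energy: the correction amounts to -3.2 kcal/mol. 90 of this class's steps give a median correction of -3.1 kcal/mol; their middle four fifths span -4.0 kcal/mol to -2.4 kcal/mol; the step told here lies inside that range. For a further step of the class: its electronic barrier less 3.1 kcal/mol, margin 0.9 kcal/mol: enough in at least four of five counted steps. Tried on this step: 48.0 kcal/mol with 3.1 kcal/mol taken off comes to 44.9 kcal/mol; the calculation gives 44.8 kcal/mol: 0.1 kcal/mol off, inside the margin.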